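In the reaction as drawn, `C[Si](C)(C)C[C-:1]([CH:2]=[CH2:7])[N+:3]#[C:5]C>>C[Si](C)(C)C[C:1]1=[CH:2][CH2:7][C:5](C)=[N:3]1`, the carbon C1 carries a trimethylsilylmethyl group, the vinyl unit of C2 and C7, and the nitrogen N3, while C5, bonded to N3, bears a methyl group. The step drawn here, read from left to right, is a 1,5-electrocyclisation of a C-vinyl nitrile ylide. The reactant is an open chain with two formal charges, minus at C1 and plus at N3, and with a triple bond between N3 and C5. C7 is the methylene end of the vinyl unit, with two hydrogens, and C2 holds one hydrogen. The product, `C[C:5]1=[N:3][C:1](C[Si](C)(C)C)=[CH:2][CH2:7]1`, is a neutral five-membered ring containing one nitrogen. The one new bond is C5-C7, which closes that ring by joining the methylene end to the carbon bearing the methyl group. No bond between two atoms is gone in the drawing. Of the bonds already there, C1-C2 rises to a double bond and C2-C7 drops to a single bond. The carbon-nitrogen triple bond of the reactant appears as a carbon-nitrogen double bond in the ring. C7, the sole ring atom with two hydrogens, lies between C2 and C5. Reaction energies are differences between the reactant and the product, each at its lowest located minimum; the energies are electronic, in the gas phase; only the level of the energy changes: the geometries are those of B3LYP-D3(BJ)/def2-SVP. For this step the calculation gives a reaction energy of -43.1 kcal/mol at B3LYP-D3(BJ)/def2-SVP and of -52.3 kcal/mol at ωB97M-V/def2-TZVP: a shift of -9.2 kcal/mol. For this class (99 counted steps), the shift has a median of -8.9 kcal/mol, eight of ten from -9.8 kcal/mol to -7.5 kcal/mol; this step, one of those counted, lies inside that span. As to a further step of the class, the estimate of the reaction energy at ωB97M-V/def2-TZVP is the value at B3LYP-D3(BJ)/def2-SVP less 8.9 kcal/mol, usually to within 1.4 kcal/mol, as far as that span reaches from the median; that margin is on the change of level alone. Applied to this step, the rule turns -43.1 kcal/mol into -52.0 kcal/mol (less 8.9 kcal/mol); the calculation at ωB97M-V/def2-TZVP has -52.3 kcal/mol, 0.3 kcal/mol away, inside the margin.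

How often such an estimate holds was counted on some computed cases of the class; for further cases it may hold less often.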